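`CC(C)(C)[C:6]1=[CH:7][C@@H:3](C)[C:1](=[O:8])[CH2:9]1`

Notes to self, starting from the drawing. The ring has five atoms. C1 is the carbonyl carbon, with O8 on it, and its two ring neighbours differ: C3 bears a methyl group and one hydrogen, while C9 is a plain methylene. Next to C3 stands C7, a ring carbon with one hydrogen. Next to C9 stands C6, which carries the tert-butyl group. C6 and C7 share the ring double bond. The whole thing as drawn: `CC(C)(C)[C:6]1=[CH:7][C@@H:3](C)[C:1](=[O:8])[CH2:9]1>>CC(C)(C)[C:6](/[CH:7]=[CH:3]\C)=[CH2:9].[C-:1]#[O+:8]`. As drawn, from left to right, this step is a cheletropic loss of carbon monoxide from a cyclic ketone to a diene.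

Now bond by bond. C3-C1 breaks and C9-C1 breaks, so C1 leaves the carbon skeleton and goes off with O8 as carbon monoxide. C3-C7 rises to a double bond, C6-C9 rises to a double bond, and C7-C6 drops to a single bond. That leaves a diene running from C9 through C6 and C7 to C3, with the methyl group on one end and the tert-butyl group on an inner carbon.

What should all this cost? The forecaster reasoned that breaking two sigma bonds at once would be expensive despite the strong carbon-oxygen triple bond gained. The forecaster expected the step to be uphill on the electronic surface because one molecule would split into two with a loss of two sigma bonds and a net gain of two pi bonds.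

For the energies from here on, the level is ωB97M-V/def2-TZVP//B3LYP-D3(BJ)/def2-SVP in the gas phase and the energies are given in electronic energy, unless something else is named; a barrier is counted from the reactant at its lowest located minimum. The saddle point stands at a barrier of 62.1 kcal/mol in electronic energy above the reactant at its lowest located minimum at ωB97M-V/def2-TZVP//B3LYP-D3(BJ)/def2-SVP in the gas phase. On the height of the climb, the blind forecast of 48.0 kcal/mol for the barrier in electronic energy above the reactant at its lowest located minimum at ωB97M-V/def2-TZVP//B3LYP-D3(BJ)/def2-SVP in the gas phase lies 14.1 kcal/mol under the calculated value.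

Keep the same saddle point and the same zero, and change only the kind of energy. Zero-point energy gives a barrier of 59.5 kcal/mol in electronic energy with zero-point energy above the reactant at its lowest located minimum at ωB97M-V/def2-TZVP//B3LYP-D3(BJ)/def2-SVP in the gas phase. Enthalpy gives a barrier of 59.9 kcal/mol in enthalpy above the reactant at its lowest located minimum at ωB97M-V/def2-TZVP//B3LYP-D3(BJ)/def2-SVP in the gas phase. The free energy comes next, with a barrier of 59.2 kcal/mol in free energy (harmonic, 1 atm) above the reactant at its lowest located minimum at ωB97M-V/def2-TZVP//B3LYP-D3(BJ)/def2-SVP in the gas phase. Grimme's treatment of the low modes gives a barrier of 59.1 kcal/mol in free energy (low modes after Grimme, 1 atm) above the reactant at its lowest located minimum at ωB97M-V/def2-TZVP//B3LYP-D3(BJ)/def2-SVP in the gas phase.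

The standard state of a free energy for dissolved species means a fixed concentration of the solute instead of a fixed pressure of gas. On that state the harmonic free energy gives a barrier of 59.2 kcal/mol in free energy (harmonic, 1 M) above the reactant at its lowest located minimum at ωB97M-V/def2-TZVP//B3LYP-D3(BJ)/def2-SVP in the gas phase. The Grimme version gives a barrier of 59.1 kcal/mol in free energy (low modes after Grimme, 1 M) above the reactant at its lowest located minimum at ωB97M-V/def2-TZVP//B3LYP-D3(BJ)/def2-SVP in the gas phase.

Now back to the bare electronic energy, with the geometries kept and the method changed. Side by side, on the geometries optimised at B3LYP-D3(BJ)/def2-SVP, the saddle point's and those of the minima on both sides, the barrier in electronic energy above the reactant at its lowest located minimum in the gas phase comes to 58.6 kcal/mol at B3LYP-D3(BJ)/def2-SVP, 59.7 kcal/mol at M06-2X/def2-TZVP, 68.1 kcal/mol at ωB97X-D/def2-SVP and 62.1 kcal/mol at ωB97M-V/def2-TZVP. Two shifts are worth writing down. Set against B3LYP-D3(BJ)/def2-SVP, M06-2X/def2-TZVP//B3LYP-D3(BJ)/def2-SVP raises the barrier, counted from the reactant at its lowest located minimum, by 1.1 kcal/mol, both in electronic energy in the gas phase. Set against B3LYP-D3(BJ)/def2-SVP, ωB97X-D/def2-SVP//B3LYP-D3(BJ)/def2-SVP raises the barrier, counted from the reactant at its lowest located minimum, by 9.5 kcal/mol, both in electronic energy in the gas phase.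

Last, where the step leads. The path ends with a reaction energy in electronic energy between the minima at the two ends of the path at ωB97M-V/def2-TZVP//B3LYP-D3(BJ)/def2-SVP in the gas phase that comes to 26.3 kcal/mol. The optimising method gives a reaction energy in electronic energy between the minima at the two ends of the path at B3LYP-D3(BJ)/def2-SVP in the gas phase that comes to 30.2 kcal/mol. The two separate sides give a reaction energy in electronic energy between the separate, relaxed molecules of the two sides at ωB97M-V/def2-TZVP//B3LYP-D3(BJ)/def2-SVP in the gas phase that comes to 28.2 kcal/mol. The blind forecast of 18.0 kcal/mol for the reaction energy in electronic energy between the separate, relaxed molecules of the two sides at ωB97M-V/def2-TZVP//B3LYP-D3(BJ)/def2-SVP in the gas phase lies 10.2 kcal/mol under the calculated value.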